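The bonds to make and break in the step as drawn, `N(=C=S)[C@H]1C[C@@H]2[C@H]([OH:5])C[C@H]1C2.N(C)(C)c1cc[n+:4]([C:7](C)=O)cc1.C([O-:2])(C)=O>>[C:7](=O)([O:5][C@@H]1C[C@@H]2[C@@H](N=C=S)C[C@H]1C2)C.C(C)(=O)[OH:2].c1cc(N(C)C)cc[n:4]1`, are these: O5-C7 and H5-O2 form, C7-N4 and O5-H5 break. The change drawn is an acyl transfer from an acyl pyridinium ion to an alcohol, with a carboxylate taking the proton.

Look at what sits on each reacting atom. In the substrate, `[C@@H]1(N=C=S)[C@H]2C[C@@H]([OH:5])[C@H](C2)C1`, O5 and H5 make up the hydroxyl group, on a ring carbon of a bridged bicyclic frame. Another ring carbon of that frame bears the isothiocyanate group, and none of the bonds of that group has to change. In the acetyl dimethylaminopyridinium, `[n+:4]1(ccc(N(C)C)cc1)[C:7](C)=O`, C7 is the acetyl carbon: it carries a methyl group and a carbonyl oxygen, and it is bonded to N4, the ring nitrogen with the formal positive charge. The dimethylamino group stands on the ring carbon opposite N4. In the acetate, `[O-:2]C(=O)C`, O2 is an oxygen with the formal negative charge.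

Two atoms have to change partners: C7 swaps N4 for O5, and H5 swaps O5 for O2. At the saddle point, how long is the new O5-C7 contact, and how long is C7-N4? Where does H5 sit between O5 and O2?

Around C7, the computation gives an O5-C7 separation of 1.89 Å at the saddle point and C7-N4 at 1.54 Å in the transition structure. Beside these stand C7-N4 at 1.46 Å at the path's reactant end and O5-C7 at 1.36 Å at the path's end. Around H5, the optimised structure shows an O5-H5 distance of 1.18 Å in the transition structure and H5-O2 at 1.24 Å at the saddle. Next to them come O5-H5 at 1.00 Å at the reactant end and H5-O2 at 0.98 Å at the product end.

How much bond is present in each of these contacts? The bond orders are Wiberg's, from GFN2-xTB. C7 carries a bond order of 0.38 for O5-C7 at the saddle point and a bond order of 0.81 for C7-N4. H5 carries a bond order of 0.44 for O5-H5 and a bond order of 0.39 for H5-O2.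

How high is the barrier to this arrangement? For the energies, gas-phase electronic energy is meant, counted from the reactant-side minimum; at the start of the path the molecules lie together as one complex. The energies and geometries stem from a neural network potential named OrbMol v2. The potential mimics ωB97M-V with def2-TZVPD. A small network taught on like steps at the potential's target DFT level adjusted the electronic energies and left the geometries unchanged. This step has a 7.7 kcal/mol barrier. And what of the products? The computation gives a reaction energy that comes to -20.4 kcal/mol, from start to end of the path, with the products together as one complex. The barrier starts from a single conformer and arrangement of the partners, and a lower one may exist. Zero-point energy is not part of the electronic energies, while a hydrogen moves in this step. At the end of this path the pyridine has left the carbon; a shallow tetrahedral adduct on the way is not ruled out at the reference level.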